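What has to be known before any energy is what sits on the reacting atoms. The reaction as drawn is `c1cc(-[c:7]2nc[cH:3][n:6][n:9]2)co1.Fc1ccccc1[C:2]#[CH:1]>>Fc1ccccc1-[c:2]1[c:7](-c2ccoc2)nc[cH:3][cH:1]1.[N:9]#[N:6]`. In the triazine ring, C7 carries the furyl group and stands between N9 and a ring nitrogen that stays in the product. C3 carries hydrogen and has N6 as a neighbour. On the alkyne, C1 is the end carbon and carries hydrogen, while C2 bears the fluorophenyl ring. Two bonds form, C3-C1 and C7-C2, and two break, C3-N6 and N9-C7. N6 and N9 leave as dinitrogen, and the six-membered ring that remains has the fluorophenyl group on C2 next to the furyl group on C7.

That much is drawing. What kind of step is this, and does it stop anywhere on the way? As drawn, from left to right, this step is a Diels-Alder reaction of a triazine or pyridazine with an alkyne in which dinitrogen leaves in the same kinetic step. From the saddle point the path followed at this level leads down to the aromatic ring and dinitrogen and passes the bicyclic adduct's geometry without stopping at a minimum.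

A saddle point has to be found at some level. Here, the saddle point and the minima on both sides were optimised at B3LYP-D3(BJ)/def2-SVP in gas phase. How high is the barrier, and what does its number owe to the level used for the energy? What follows is electronic energy at B3LYP-D3(BJ)/def2-SVP in the gas phase, with each barrier counted from the separated molecules, wherever nothing else is named. On the optimised structures, the calculation gives a barrier of 14.5 kcal/mol above the separated molecules, in electronic energy at B3LYP-D3(BJ)/def2-SVP in the gas phase. A single point on those structures yields a barrier of 19.7 kcal/mol above the separated molecules, in electronic energy at M06-2X/6-311+G(d,p)//B3LYP-D3(BJ)/def2-SVP in the gas phase. A single point at a further level comes to a barrier of 20.9 kcal/mol above the separated molecules, in electronic energy at ωB97X-D/6-311+G(d,p)//B3LYP-D3(BJ)/def2-SVP in the gas phase.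

And how far apart do the two ends of the step lie? The computed balance between the two sides is a -94.4 kcal/mol reaction energy between the separate, relaxed molecules of the two sides, in electronic energy at B3LYP-D3(BJ)/def2-SVP in the gas phase. The first single-point level yields a -96.8 kcal/mol reaction energy between the separate, relaxed molecules of the two sides, in electronic energy at M06-2X/6-311+G(d,p)//B3LYP-D3(BJ)/def2-SVP in the gas phase. The second yields a -96.9 kcal/mol reaction energy between the separate, relaxed molecules of the two sides, in electronic energy at ωB97X-D/6-311+G(d,p)//B3LYP-D3(BJ)/def2-SVP in the gas phase.

How large is each gap from the barrier at the geometry's own level? In electronic energy in the gas phase, the change from B3LYP-D3(BJ)/def2-SVP to M06-2X/6-311+G(d,p)//B3LYP-D3(BJ)/def2-SVP raises the barrier, counted from the separated molecules, by 5.2 kcal/mol. For the remaining level, in electronic energy in the gas phase, the change from B3LYP-D3(BJ)/def2-SVP to ωB97X-D/6-311+G(d,p)//B3LYP-D3(BJ)/def2-SVP raises the barrier, counted from the separated molecules, by 6.4 kcal/mol.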